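`[CuH:4]<-1(<-[C]2N(c3c(C)cccc3C)C=CN2c2c(C)cccc2C)<-[CH2:2]=[CH:1]1Cc1ccc(c(OC)c1)OC(=O)/C=C/c1ccccc1`

Around the copper atom Cu4 sit a carbene carbon, the hydrogen H4 and the alkene C1-C2, held side-on: `[CuH:4]<-1(<-[C]2N(c3c(C)cccc3C)C=CN2c2c(C)cccc2C)<-[CH2:2]=[CH:1]1Cc1ccc(c(OC)c1)OC(=O)/C=C/c1ccccc1>>[Cu:4]([CH2:2][CH2:1]Cc1ccc(OC(=O)/C=C/c2ccccc2)c(c1)OC)<-[C]1N(c2c(C)cccc2C)C=CN1c1c(cccc1C)C`. In the starting complex Cu4 carries a dixylyl imidazolylidene carbene. The carbene carbon belongs to a five-membered ring with a nitrogen atom on each of its flanks, and each nitrogen carries an aromatic ring. C2 is the end carbon of the alkene. C1 is its inner carbon, and it carries a methylene group that links the alkene to a six-membered aromatic ring. That ring bears a methoxy group and an unsaturated ester group, which ends in another six-membered aromatic ring. By the drawing, C1-H4 forms, and Cu4-H4 and Cu4-C1 break. What happens here is the shift of a hydride from copper to the inner carbon of a bound alkene. After the step, Cu4 holds C2 as an alkyl ligand, C1 carries the former H4, and the carbene remains on the metal.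

The drawing leaves several matters open. Did the calculation itself select the carbon that receives H4? The drawing fixed the direction of addition, the calculation did not find it, and the direction with Cu4 on C1 is not told here. Did the ester group or its carbon-carbon double bond compete for the hydride? No other reactive group of the molecule was examined. Which spin state applies along the path? The complex was computed as a singlet throughout. The source of coordinates and energies is the neural network potential OrbMol v2; the potential was trained to reproduce ωB97M-V/def2-TZVPD, and geometries and energies carry a correction from a small network, which learned at that level from related steps but from none that leave copper on the end carbon. Has H4 already left the metal when it meets C1? Cu4-H4 passes from 1.59 Å before the step to 1.60 Å at the saddle point, and C1-H4 is 1.63 Å at the saddle. Does Cu4 release C1 on the way to the saddle point? Before the step Cu4-C1 is 2.11 Å, at the transition state 2.03 Å. What happens to the alkene link itself? C1-C2 is 1.37 Å before the step and 1.45 Å in the transition state. What of the geometry after the step? No bond lengths are quoted for the end, as too few were checked.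

How much energy does the shift of H4 demand? Barriers count from the first minimum, as gas-phase electronic energy. The path crosses a saddle point 15.8 kcal/mol above the start. One initial conformer underlies the barrier. Where does the path finish on the energy scale? The step ends 18.8 kcal/mol below its start, and the alkyl product faces a return barrier of 34.6 kcal/mol. Electronic energies contain no zero-point energy, and a hydrogen moves in this step. What lies around this step in the cycle? Just this step of the cycle was computed.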